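`Br[C:8]#[N+:3][O-:6].CC/[CH:4]=[CH:5]\C>>CC[C@H:4]1[C:8](Br)=[N:3][O:6][C@H:5]1C`

`Br[C:8]#[N+:3][O-:6].CO/[CH:4]=[CH:5]\C>>CO[C@@H:4]1[C:8](Br)=[N:3][O:6][C@@H:5]1C`

Read from left to right, both reactions drawn here are of one class: each is a 1,3-dipolar cycloaddition of a nitrile oxide to an alkene.

The ethyl member and the methoxy member share one nitrile oxide: a chain of C8, N3 and O6, with bromine on C8, a formal plus charge on N3 and a formal minus charge on O6. Each alkene has its double bond between C4 and C5, and C5 carries a methyl group in both. Two new bonds form in each reaction: C8-C4 and O6-C5. No bond breaks outright. C4-C5 drops to a single bond, and the triple bond C8-N3 becomes a double bond. The one change is the group on C4, an atom that gains a bond: the ethyl member has an ethyl group there, and the methoxy member has a methoxy group, joined to C4 through its oxygen. Each product is a ring of five atoms, running C4, C8, N3, O6, C5, with every group of the starting molecules still in place on it.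

The kind of energy and the medium stay the same throughout: electronic energy, in the gas phase; a gap is called only where it is larger than 1.0 kcal/mol; the two barriers have the same kind of zero: the separated molecules; each structure is the one optimised at B3LYP-D3(BJ)/def2-SVP, whatever the level of its energy. The ethyl member comes to a barrier of 12.6 kcal/mol at B3LYP/def2-SVP, the methoxy member to one of 14.3 kcal/mol: the two lie 1.7 kcal/mol apart, and the ethyl member has the lower barrier. At B3LYP-D3(BJ)/def2-SVP the calculation gives 5.3 kcal/mol for the ethyl member and 7.5 kcal/mol for the methoxy member; between the two lies a gap of 2.2 kcal/mol, the ethyl member being the lower. Set against B3LYP/def2-SVP, B3LYP-D3(BJ)/def2-SVP moves the ethyl member's barrier by -7.3 kcal/mol and the methoxy member's by -6.8 kcal/mol; the gap, the methoxy member's barrier less the ethyl member's, goes from +1.7 kcal/mol to +2.2 kcal/mol: a move of 0.5 kcal/mol. With 781 pairs of 884 reactions of this class counted, the same change of level moves a barrier by 7.6 kcal/mol in the median and a pair's gap by 0.5 kcal/mol, sizes without sign; eight of ten gaps move by 1.2 kcal/mol or less; among the 420 pairs with a called gap at B3LYP/def2-SVP the order is the same at B3LYP-D3(BJ)/def2-SVP for 353, the other way round for 8 and too close to call for 59; this pair is among those counted. With a further pair of the class in view, what the gap is at B3LYP/def2-SVP serves as the estimate at B3LYP-D3(BJ)/def2-SVP, and eight of ten stay within 1.2 kcal/mol of that; the barriers themselves move at least twice as far: 7.6 kcal/mol in the median against 0.5 kcal/mol; none of these numbers says how accurate either level is. This pair's own move of the gap, 0.5 kcal/mol, lies within the 1.2 kcal/mol that covers eight cases of ten; the ethyl member has the lower barrier at B3LYP/def2-SVP and at B3LYP-D3(BJ)/def2-SVP alike: the order holds.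

How often such an estimate holds was counted on some computed cases of the class; for further cases it may hold less often.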